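In `CCC(=O)[N-:3][N+:4](C)=[CH2:1].C[Se][CH:2]=[CH2:8]>>CCC(=O)[N:3]1[N:4](C)[CH2:1][C@H:2]([Se]C)[CH2:8]1`, N3 carries a propanoyl group and a formal negative charge. Its neighbour N4 carries a methyl group and a formal positive charge, and it is double-bonded to the methylene carbon C1. On the alkene, C2 carries a methylseleno group and C8 is the bare methylene end.

As drawn, from left to right, this step is a 1,3-dipolar cycloaddition of an azomethine imine to an alkene.

As drawn, C1-C2 forms and N3-C8 forms. C1-N4 drops to a single bond, and C2-C8 drops to a single bond. The product holds a five-membered ring.

How high should the climb be? The forecaster reasoned that the acyl group on N3 would stabilise the dipole, and that this would cost some barrier. It thought the bond from the selenium-bearing C2 to C1 would be a tolerable but imperfect orbital match. The forecaster expected the endo path to add a little more to the climb.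

How far down should the step go? The forecaster reasoned that turning two pi bonds into two sigma bonds should release a great deal of energy. It expected part of that gain to be lost, since the dipole would give up its delocalisation over the acyl group. It expected the substituted ring to pay a small price in eclipsing.

Now the climb itself. From here on, energies are given in electronic energy at ωB97M-V/def2-TZVP//B3LYP-D3(BJ)/def2-SVP in the gas phase and a barrier is counted from the separated molecules, unless something else is named. The saddle point comes with a 10.9 kcal/mol barrier at ωB97M-V/def2-TZVP//B3LYP-D3(BJ)/def2-SVP in the gas phase, in electronic energy, above the separated molecules. The blind forecast of 15.0 kcal/mol for the barrier in electronic energy above the separated molecules at ωB97M-V/def2-TZVP//B3LYP-D3(BJ)/def2-SVP in the gas phase was 4.1 kcal/mol too high.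

The same structures can be taken through other levels. Keeping the structures of the saddle point and of the minima on both sides as B3LYP-D3(BJ)/def2-SVP gave them, the barrier in electronic energy above the separated molecules in the gas phase is 5.8 kcal/mol at B3LYP-D3(BJ)/def2-SVP, 9.7 kcal/mol at B3LYP-D3(BJ)/def2-TZVP, 4.9 kcal/mol at PBE0-D3(BJ)/def2-SVP, 8.6 kcal/mol at ωB97X-D/def2-SVP and 10.9 kcal/mol at ωB97M-V/def2-TZVP. Each value can then be set against the level that supplied the geometries. Going from B3LYP-D3(BJ)/def2-SVP to B3LYP-D3(BJ)/def2-TZVP//B3LYP-D3(BJ)/def2-SVP, in electronic energy in the gas phase, raises the barrier, counted from the separated molecules, by 3.9 kcal/mol. Going from B3LYP-D3(BJ)/def2-SVP to ωB97X-D/def2-SVP//B3LYP-D3(BJ)/def2-SVP, in electronic energy in the gas phase, raises the barrier, counted from the separated molecules, by 2.8 kcal/mol. In the third case, going from B3LYP-D3(BJ)/def2-SVP to PBE0-D3(BJ)/def2-SVP//B3LYP-D3(BJ)/def2-SVP, in electronic energy in the gas phase, moves the barrier, counted from the separated molecules, by 0.9 kcal/mol: the two values count as about the same.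

Where does the step lead? The path ends with a reaction energy of -43.6 kcal/mol at ωB97M-V/def2-TZVP//B3LYP-D3(BJ)/def2-SVP in the gas phase, in electronic energy, between the minima at the two ends of the path. The same path shows a reaction energy of -40.2 kcal/mol at B3LYP-D3(BJ)/def2-SVP in the gas phase, in electronic energy, between the minima at the two ends of the path. The step carries a reaction energy of -49.4 kcal/mol at ωB97M-V/def2-TZVP//B3LYP-D3(BJ)/def2-SVP in the gas phase, in electronic energy, between the separate, relaxed molecules of the two sides. The blind forecast of -37.0 kcal/mol for the reaction energy in electronic energy between the separate, relaxed molecules of the two sides at ωB97M-V/def2-TZVP//B3LYP-D3(BJ)/def2-SVP in the gas phase was 12.4 kcal/mol too high.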